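`Fc1ccc([C:4]#[N+:3][O-:8])cc1.C/[CH:7]=[CH:2]/Cl`

The question is this: when `[O-:8][N+:3]#[C:4]c1ccc(F)cc1` adds across the carbon-carbon double bond of four partners that differ in the group on C2, how high is the barrier in each case, and which other quantity changes along with it?

Two bonds have to be made, C4-C7 and O8-C2, and no bond has to break outright. C7-C2, the double bond of the partner, drops to a single bond. C4-N3 is drawn triple in the reactant and double in the product. In all four members the reacting atoms form a ring of five atoms at the transition state: C4 is tied to N3, N3 to O8, O8 to C2, C2 to C7, and C7 back to C4. For the chloro member the whole reaction is `Fc1ccc([C:4]#[N+:3][O-:8])cc1.C/[CH:7]=[CH:2]/Cl>>C[C@@H:7]1[C:4](c2ccc(F)cc2)=[N:3][O:8][C@H:2]1Cl`.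

The reactant that all members share, with its labels, is `Fc1ccc([C:4]#[N+:3][O-:8])cc1`. C4 carries the fluorophenyl ring, N3 carries the formal positive charge and O8 the formal negative charge. The two ends of this chain of three atoms, C4 and O8, are the atoms that take up the new bonds. On the other side stand C7 and C2, joined by the double bond. C7 carries a methyl group in every member, and C2 carries the group that varies.

The chloro member has the partner `C/C=C/Cl`, the formyl member `C/C=C/C=O`, the methyl member `C/C=C/C` and the bromo member `C/C=C/Br`. The group that varies therefore sits directly on a reacting atom, the one that bonds to O8. In the product it stands on the ring carbon next to the ring oxygen, as in `C[C@@H]1C(c2ccc(F)cc2)=NO[C@H]1Cl` for the chloro member.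

As drawn, the members fall into two pairs. In the chloro and bromo members a halogen atom is bonded to C2. In the formyl and methyl members a carbon atom is bonded to C2: in the formyl member it carries a doubly bonded oxygen, and in the methyl member it carries three hydrogens. The methyl member is the one whose partner has the same group on C7 and on C2. The formyl group brings a second double bond, and that bond is the same in reactant and product as drawn. The transition state of the formyl member is s-cis.

The structures leave two matters open: how high each barrier is, and what else changes from member to member. Energies enter here. Energies are given in electronic energy at ωB97M-V/def2-TZVP//B3LYP-D3(BJ)/def2-SVP in the gas phase, unless something else is named, and a barrier is counted from the separated molecules.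

How high does each member's barrier stand? In rising order of the barrier in electronic energy above the separated molecules at ωB97M-V/def2-TZVP//B3LYP-D3(BJ)/def2-SVP in the gas phase: the formyl member, 13.5 kcal/mol; the methyl member, 14.7 kcal/mol; the bromo member, 15.8 kcal/mol, and the chloro member, 15.8 kcal/mol, about the same. The calculation finds a range of 2.3 kcal/mol between the lowest and the highest value of the barrier in electronic energy above the separated molecules at ωB97M-V/def2-TZVP//B3LYP-D3(BJ)/def2-SVP in the gas phase in the series.

Now the reaction energy, the step from the two separate molecules to the ring. In rising order of the reaction energy in electronic energy between the separate, relaxed molecules of the two sides at ωB97M-V/def2-TZVP//B3LYP-D3(BJ)/def2-SVP in the gas phase: the chloro member, -52.5 kcal/mol, and the bromo member, -52.4 kcal/mol, about the same; the methyl member, -51.1 kcal/mol; the formyl member, -45.3 kcal/mol.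

Does the reaction energy go along with the barrier here?

Among the four members, in every pair that differs in both, the lower barrier in electronic energy above the separated molecules at ωB97M-V/def2-TZVP//B3LYP-D3(BJ)/def2-SVP in the gas phase goes with the higher reaction energy between the separate, relaxed molecules of the two sides.

Next comes the geometry at the saddle point. The optimised structures have C4-C7 at 2.18 Å and O8-C2 at 2.36 Å at the transition state of the chloro member and C4-C7 at 2.14 Å and O8-C2 at 2.37 Å at the transition state of the formyl member. The remaining two saddle points have C4-C7 at 2.23 Å and O8-C2 at 2.36 Å at the transition state of the methyl member and C4-C7 at 2.17 Å and O8-C2 at 2.35 Å at the transition state of the bromo member.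

Does the C4-C7 distance at the transition state go along with the barrier?

Among the four members, in two of the four pairs that differ in both, the lower barrier in electronic energy above the separated molecules at ωB97M-V/def2-TZVP//B3LYP-D3(BJ)/def2-SVP in the gas phase goes with the shorter C4-C7 distance at the transition state, in the other two with the longer: the two do not go one way together; in one further pair the barrier differs though that distance does not.

By bond order is meant the Wiberg bond order in the IAO basis, at B3LYP-D3(BJ)/def2-SVP.

How far have the two new bonds come at the saddle point? On average the two forming bonds stand at 27% of their change in bond order at the transition state of the chloro member, and on average the two forming bonds stand at 27% of their change in bond order at the transition state of the formyl member. On average the two forming bonds stand at 26% of their change in bond order at the transition state of the methyl member, and on average the two forming bonds stand at 27% of their change in bond order at the transition state of the bromo member. In terms of position along the path, the transition state is early in all four members.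

How evenly do the two new bonds change in each member? In rising order of the synchronicity at the transition state: the formyl member, 0.74, and the bromo member, 0.78, and the chloro member, 0.78, about the same; the methyl member, 0.86.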